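`C[SiH:1](C)[CH2:3][C:2](c1ccc(C(F)F)cc1)=[O:5]`

Si1-O5 to make, Si1-C3 to break, in this reaction: `C[SiH:1](C)[CH2:3][C:2](c1ccc(C(F)F)cc1)=[O:5]>>C[SiH:1](C)[O:5][C:2](c1ccc(C(F)F)cc1)=[CH2:3]`. As drawn, from left to right, this step is a 1,3-shift of a silyl group from carbon to oxygen. Start with the reactant, a ketone. The whole step happens inside this single molecule: nothing enters or leaves, so reactant and product are isomers, and both are neutral. C2 is the carbonyl carbon. It carries O5 by a double bond, and its other two neighbours are C3 and a carbon of a benzene ring. That ring has a difluoromethyl group at the para position, and neither the ring nor that group has a labelled atom. C3 is a methylene carbon between C2 and Si1, with two hydrogens on it. Si1 is a silicon with three further substituents, two methyl groups and one hydrogen, and these stay on it from left to right. It has four bonds on both sides of the arrow. O5 has C2 as its one neighbour in the reactant, and Si1 and O5 are the two ends of the chain Si1, C3, C2, O5. Now the changes. Si1-C3 breaks and Si1-O5 forms. C3-C2 rises to a double bond, and C2-O5 drops to a single bond. The product is a silyl enol ether: C3 is a terminal methylene end, C2 keeps the benzene ring, and O5 now bears the dimethylsilyl group and links it to C2. Geometries from B3LYP-D3(BJ)/def2-SVP; on them electronic energies in the gas phase, barriers from the reactant at its lowest located minimum. At B3LYP/def2-SVP this step's barrier is 30.5 kcal/mol, at B3LYP-D3(BJ)/def2-SVP 32.2 kcal/mol: a move by +1.7 kcal/mol. Its class, 83 steps computed alike, has a median of +1.0 kcal/mol for that change, with eight of ten from +0.1 kcal/mol to +1.7 kcal/mol: this step lies at the upper edge of that span. In eight of ten or more of these steps the class's median, added to the barrier at B3LYP/def2-SVP, gave the barrier at B3LYP-D3(BJ)/def2-SVP to within 0.9 kcal/mol: on a next step of the class computed alike allow for that much. This step's own sum, 31.5 kcal/mol, misses its barrier at B3LYP-D3(BJ)/def2-SVP by 0.7 kcal/mol: within the allowance; without the median added the miss is 1.7 kcal/mol; this step is itself among the 83 steps counted.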